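How high is the barrier of this step, and which number do I quote for it?

Look first at what sits on the reacting atoms in `CO/[CH:2]=[CH:3]\[CH:7]=[CH2:5].FC(F)C[CH:6]=[O:8]>>CO[C@H:2]1[CH:3]=[CH:7][CH2:5][C@H:6](CC(F)F)[O:8]1`. A methoxy group stands on C2, one end of the carbon chain C2, C3, C7, C5. The other end, C5, is a plain methylene. In the second molecule, C6 is the aldehyde carbon, double-bonded to O8, and it carries a difluoroethyl group.

As drawn, from left to right, this step is a hetero-Diels-Alder reaction of a diene with a heterodienophile.

C5-C6 and C2-O8 are the two bonds that form. C3-C2 drops to a single bond, C5-C7 drops to a single bond, C6-O8 drops to a single bond, and C7-C3 rises to a double bond. The reacting atoms make up a ring of six atoms at the transition state, and the path is endo.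

Now take the structures alone, as a forecaster did. The forecaster reasoned that the methoxy group would push electron density into the diene. The forecaster thought the difluoroethyl group would make the carbonyl more electrophilic, and it expected this polarization to lower the barrier. It reasoned that a carbonyl would be a less willing partner than an alkene. For the reaction energy, the forecaster reasoned that two pi bonds would be traded for two new sigma bonds. It expected a clear release of energy, but it thought an all-carbon case would release more because the carbonyl pi bond given up should be strong.

Before any energy can mean anything, its convention has to be fixed. The setting, unless another is named: electronic energy, ωB97M-V/def2-TZVP//B3LYP-D3(BJ)/def2-SVP, the gas phase, with a barrier measured from the separated molecules.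

Here the calculation finds an 18.9 kcal/mol barrier in electronic energy above the separated molecules at ωB97M-V/def2-TZVP//B3LYP-D3(BJ)/def2-SVP in the gas phase. The blind forecast of 18.0 kcal/mol for the barrier in electronic energy above the separated molecules at ωB97M-V/def2-TZVP//B3LYP-D3(BJ)/def2-SVP in the gas phase came out 0.9 kcal/mol too low, which counts as a hit.

What becomes of that number when the method behind the energy changes? On the geometries optimised at B3LYP-D3(BJ)/def2-SVP, the saddle point's and those of the minima on both sides, the barrier in electronic energy above the separated molecules in the gas phase comes to 13.4 kcal/mol at B3LYP-D3(BJ)/def2-SVP, 17.7 kcal/mol at B3LYP-D3(BJ)/def2-TZVP, 15.0 kcal/mol at M06-2X/6-31G(d), 16.5 kcal/mol at ωB97X-D/def2-SVP and 18.9 kcal/mol at ωB97M-V/def2-TZVP.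

Each of these can be set against the level of the geometry itself. Starting with the larger basis, in electronic energy in the gas phase, the change from B3LYP-D3(BJ)/def2-SVP to B3LYP-D3(BJ)/def2-TZVP//B3LYP-D3(BJ)/def2-SVP raises the barrier, counted from the separated molecules, by 4.3 kcal/mol. Next comes another functional and basis: in electronic energy in the gas phase, the change from B3LYP-D3(BJ)/def2-SVP to M06-2X/6-31G(d)//B3LYP-D3(BJ)/def2-SVP raises the barrier, counted from the separated molecules, by 1.6 kcal/mol. The remaining comparison runs the same way: in electronic energy in the gas phase, the change from B3LYP-D3(BJ)/def2-SVP to ωB97X-D/def2-SVP//B3LYP-D3(BJ)/def2-SVP raises the barrier, counted from the separated molecules, by 3.1 kcal/mol.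

The medium can be varied too, and two media, each in two continuum models, come last. First, at B3LYP-D3(BJ)/def2-SVP, in electronic energy, a conductor-like polarizable continuum model of toluene in place of the gas phase raises the barrier, counted from the separated molecules, by 1.7 kcal/mol, and at B3LYP-D3(BJ)/def2-SVP, in electronic energy, the SMD (solvation model based on density) continuum model of toluene in place of the gas phase raises the barrier, counted from the separated molecules, by 1.5 kcal/mol. Then, at B3LYP-D3(BJ)/def2-SVP, in electronic energy, a conductor-like polarizable continuum model of acetonitrile in place of the gas phase raises the barrier, counted from the separated molecules, by 3.1 kcal/mol, and at B3LYP-D3(BJ)/def2-SVP, in electronic energy, the SMD (solvation model based on density) continuum model of acetonitrile in place of the gas phase raises the barrier, counted from the separated molecules, by 3.0 kcal/mol.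

Where does the step lead?

The path ends with a reaction energy of -24.5 kcal/mol in electronic energy between the minima at the two ends of the path at ωB97M-V/def2-TZVP//B3LYP-D3(BJ)/def2-SVP in the gas phase. The geometry's own method gives a reaction energy of -20.8 kcal/mol in electronic energy between the minima at the two ends of the path at B3LYP-D3(BJ)/def2-SVP in the gas phase. The separated species show a reaction energy of -35.9 kcal/mol in electronic energy between the separate, relaxed molecules of the two sides at ωB97M-V/def2-TZVP//B3LYP-D3(BJ)/def2-SVP in the gas phase. The blind forecast of -22.0 kcal/mol for the reaction energy in electronic energy between the separate, relaxed molecules of the two sides at ωB97M-V/def2-TZVP//B3LYP-D3(BJ)/def2-SVP in the gas phase came out 13.9 kcal/mol too high.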